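`c1ccc([N+:9](=[NH:7])[NH-:4])cc1.[CH:6]#[CH:3]`

Two new bonds have to be made: N7-C6 and N4-C3. Neither partner loses an atom. In `[NH:7]=[N+:9]([NH-:4])c1ccccc1`, N7 is doubly bonded to N9, and N7-N9 drops to a single bond in the product. C6-C3 is the triple bond of `[CH:6]#[CH:3]`, and it stands as a double bond in `[CH:3]1=[CH:6][NH:7][N:9](c2ccccc2)[NH:4]1`. N9 carries the phenyl ring throughout.

What does the new ring look like? In the product, N9, N7, C6, C3 and N4 make up a ring of five atoms. At the transition state, the reacting atoms form a ring of five atoms as well.

How high is the saddle point on the way there? One number needs a convention behind it: barriers are counted from the separated molecules; unless something else is named they are given in electronic energy, in the gas phase, at ωB97M-V/def2-TZVP//B3LYP-D3(BJ)/def2-SVP. On that footing, the step has a barrier in electronic energy above the separated molecules at ωB97M-V/def2-TZVP//B3LYP-D3(BJ)/def2-SVP in the gas phase that comes to 13.0 kcal/mol.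

Does that figure stay put when the structures stay the same and the method of calculating their energies changes? On the geometries optimised at B3LYP-D3(BJ)/def2-SVP, the saddle point's and those of the minima on both sides, the barrier in electronic energy above the separated molecules in the gas phase comes to 8.6 kcal/mol at B3LYP-D3(BJ)/def2-SVP, 12.4 kcal/mol at M06-2X/6-311+G(d,p), 11.4 kcal/mol at ωB97X-D/def2-SVP and 13.0 kcal/mol at ωB97M-V/def2-TZVP.

How far do two of these methods stand from the one that produced the geometries? In electronic energy in the gas phase, the change from B3LYP-D3(BJ)/def2-SVP to M06-2X/6-311+G(d,p)//B3LYP-D3(BJ)/def2-SVP raises the barrier, counted from the separated molecules, by 3.8 kcal/mol. In electronic energy in the gas phase, the change from B3LYP-D3(BJ)/def2-SVP to ωB97X-D/def2-SVP//B3LYP-D3(BJ)/def2-SVP raises the barrier, counted from the separated molecules, by 2.9 kcal/mol.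

One question remains: what happens to the barrier once a continuum medium surrounds the molecules? The calculation covers two solvents, each with two continuum models.

Take the first solvent: going from the gas phase to a conductor-like polarizable continuum model of acetonitrile at B3LYP-D3(BJ)/def2-SVP, in electronic energy, raises the barrier, counted from the separated molecules, by 2.5 kcal/mol, while going from the gas phase to the SMD (solvation model based on density) continuum model of acetonitrile at B3LYP-D3(BJ)/def2-SVP, in electronic energy, raises the barrier, counted from the separated molecules, by 1.1 kcal/mol.

For the second solvent, going from the gas phase to a conductor-like polarizable continuum model of toluene at B3LYP-D3(BJ)/def2-SVP, in electronic energy, raises the barrier, counted from the separated molecules, by 1.5 kcal/mol, and going from the gas phase to the SMD (solvation model based on density) continuum model of toluene at B3LYP-D3(BJ)/def2-SVP, in electronic energy, moves the barrier, counted from the separated molecules, by 0.1 kcal/mol, which counts as about the same.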